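`N#C[C:3]#[N+:2][O-:5].CN(C)/[CH:4]=[CH:8]/C#N`

Two new bonds have to be made, and two existing ones give up bond order in the same step: C3-C4 forms, O5-C8 forms, C3-N2 drops to a double bond, and C4-C8 drops to a single bond. Nothing else has to be taken apart, and every atom of both reactants ends up in the product.

The reactant that brings C3, N2 and O5 is `N#C[C:3]#[N+:2][O-:5]`. Read along the chain as drawn, it has a cyano group on C3, a triple bond from C3 to N2, and O5 at the end, attached to N2. N2 carries a formal positive charge and O5 a formal negative charge, so the molecule is neutral overall. C3 has the cyano group as its one substituent, and O5 has no substituent at all.

The reactant that brings C4 and C8 is `CN(C)/[CH:4]=[CH:8]/C#N`, drawn as the (E) isomer. C4 and C8 are joined by a double bond and each carries one hydrogen. C4 also bears a dimethylamino group, attached through its nitrogen, and C8 bears a cyano group. So each of the two reacting carbons has one group on it, and the two groups differ.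

The product is `CN(C)[C@@H:4]1[C:3](C#N)=[N:2][O:5][C@H:8]1C#N`, with a ring of five atoms: C3, C4, C8, O5 and N2, in that order around the ring. N2 stays bonded to O5, and the ring has one double bond, between C3 and N2. The cyano group of the first molecule stays on C3. The dimethylamino group stays on C4, now a ring carbon next to C3. The other cyano group stays on C8, the ring carbon bonded to O5. C4 and C8 each keep their hydrogen, and both are drawn as stereocentres.

33 reactions that we have computed ourselves make up a card of this reaction's class: each, as drawn, a 1,3-dipolar cycloaddition of a nitrile oxide to an alkene, each with a path that joins its two ends; all of them pair a nitrile oxide with an (E)-1,2-disubstituted alkene, and vary in the group on the nitrile oxide's carbon and in the (E) group on the beta carbon of the unsaturated nitrile. At ωB97M-V/def2-TZVP//B3LYP-D3(BJ)/def2-SVP in the gas phase, all energies are electronic; a barrier counts from the separated molecules. The card's barriers have a median of 14.0 kcal/mol; eight of ten lie between 10.8 kcal/mol and 21.3 kcal/mol. The card's test on itself: each member is left out in turn and given the median of the others; the mean absolute error is 4.5 kcal/mol, and 9% of the estimates lie within two kcal/mol. The card's estimate for this reaction, made without it, comes to 14.0 kcal/mol. Calculated, the barrier is 19.7 kcal/mol. That lies inside the span of the card's middle eight tenths. At 5.7 kcal/mol too low, the estimate's miss is larger than the card's mean error of 4.5 kcal/mol. At the saddle point, C3-C4 measures 2.04 Å to 2.20 Å in eight of ten of the card's reactions, 2.13 Å by the card's estimate and 2.15 Å in the calculation; O5-C8 measures 2.25 Å to 2.45 Å in eight of ten of the card's reactions, 2.32 Å by the card's estimate and 2.20 Å in the calculation. By how far its bonds have changed, this is an early transition state.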